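The moving part in each molecule of this series is a single bond joining aromatic rings, and turning about that bond carries the start into the end while every bond stays intact. Each shows a turn around the bond linking two aromatic rings, through the flat form. Case A is `C[O:5][c:1]1c2ccoc2c[c:2](O)[c:3]1-[c:6]1[cH:8]c(-c2cccnc2)n[n:9]1-[c:7]1ccc(S(N)(=O)=O)cc1`, whose axis C3-C6 joins the benzene ring of a benzofuran to a carbon atom of a pyrazole ring. Both geometries and energies come from the neural network potential OrbMol v2. Of the four atoms beside the axis of case A, N9 bears an aryl ring, C8 bears a hydrogen, C1 bears a methoxy group and C2 bears a hydroxy group. The aryl ring on N9 carries a sulfonamide group at its para position, and the pyrazole holds a pyridine ring at the carbon atom beyond C8.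

Case B is `Cc1cccc(-n2n[n:13][c:15](-[c:17]3[cH:14]ccc[c:16]3[O:11]C)[c:12]2-[c:10]2ccc3nccnc3c2)n1`, whose axis C17-C15 joins a benzene ring to a carbon atom of a triazole ring. Next to the axis of case B, C14 bears a hydrogen, C16 bears a methoxy group, N13 is bare and C12 bears an aryl ring. The aryl ring on C12 is a quinoxaline, and the nitrogen atom bonded to C12 carries a methylpyridine ring.

Case C is `C[O:26][c:21]1ccc[cH:27][c:23]1-[n:19]1[c:18](-[c:22]2ccc(Cl)cc2)cc(CCC[OH:20])[n:25]1`, whose axis N19-C23 joins a pyrazole nitrogen atom to a benzene ring. Next to the axis of case C, N25 is bare, C18 bears an aryl ring, C27 bears a hydrogen and C21 bears a methoxy group. The aryl ring on C18 carries a chlorine atom at its para position, and the pyrazole carbon atom bonded to N25 holds a propyl chain ending in a hydroxy group.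

How do the barriers of these molecules rank?

The account begins with the benzofuran compound. Going through the plane brings C1 of case A past C8 and C2 past N9. The angle between the two ring planes of case A is about 60° in the starting form, 4° at the top of the barrier and about 75° in the final form. O5-C1 of case A turns as well on the way, and N9-C7 of case A turns as well on the way. On the edge where C1 of case A faces C8, the closest contact at the top of the barrier is O5···H8 at 2.08 Å. Numbers mean gas-phase electronic energy, measured from the first minimum. The profile of this rotation contains a saddle point 16.5 kcal/mol above the start for case A. Each barrier comes from one starting conformer only. End minus start of case A comes to 0.7 kcal/mol, and the two count as level. The potential imitates ωB97M-V in def2-TZVPD.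

The account continues with the triazole compound, whose benzene ring holds its methoxy group on a single edge. At the top of the barrier C16 of case B faces N13 and C14 faces C12. The twist of one ring against the other of case B reads 1° at the top of the barrier, against about 60° in the starting form and about 70° in the final form. C12-C10 of case B turns as well on the way. On the edge where C16 of case B faces N13, the closest contact at the top of the barrier is O11···N13 at 2.65 Å. The profile of this rotation passes over a saddle point 4.7 kcal/mol above the start for case B. The end minus the start of case B comes to 0.4 kcal/mol, and the two count as level. A single transition state was found for each molecule, and others may exist.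

The axis of the last compound has a nitrogen atom at one end, whereas the axes of case A and case B run between carbon atoms. Going through the plane brings C18 of case C past C27 and N25 past C21. The twist of one ring against the other of case C reads 1° at the top of the barrier, against about 60° in the starting form and about 70° in the final form. The group joined through C18-C22 of case C turns as well. Where C18 of case C passes C27, the nearest approach is C22···H27 at 2.22 Å. The hydroxy hydrogen atom H20 at the end of the propyl chain and the methoxy oxygen atom O26 can be followed along the path. In the starting form H20···O26 of case C is 2.7 Å, at the top of the barrier 2.2 Å, in the final form 4.6 Å. The rotation crosses an 11.2 kcal/mol barrier for case C, and the second minimum of case C sits 1.7 kcal/mol above the first.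

Taken together, the saddle points answer the opening question. The barriers rise in the order case B, case C, case A. Case A carries a benzofuran and a sulfonamide, case B a quinoxaline and a methylpyridine, and case C a chlorophenyl ring and a hydroxypropyl chain. These molecules differ in more than the groups beside the axis.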